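In `C[S@@:1]([CH2:7][CH3:9])=[N:3]S(=O)(=O)c1cccc(C(F)(F)F)c1>>[CH2:9]=[CH2:7].C[S:1][NH:3]S(=O)(=O)c1cccc(C(F)(F)F)c1`, the bond H9-N3 forms and the bonds H9-C9 and C7-S1 break: H9 passes from carbon C9 to nitrogen N3, and the ethyl group leaves sulfur S1. The one reactant is a sulfilimine with a stereogenic sulfur atom, S1. As drawn, S1 carries a methyl group, an ethyl group attached through its methylene carbon C7, and N3, which it holds by a bond drawn double. C9 is the terminal carbon of the ethyl group, and H9 is one of its three hydrogens. N3 bears a sulfonyl group, whose sulfur holds two oxo oxygens and a benzene ring, and that ring carries a trifluoromethyl group meta to the sulfonyl group. Two molecules come out of the step. One is ethene, in which C9-C7 rises to a double bond and each carbon carries two hydrogens. The other is a sulfenamide, in which the link between sulfur and nitrogen is drawn single and the nitrogen now bears a hydrogen.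

This reaction's class has a card (a summary in numbers, counted over reactions of one class), which rests on 40 reactions of our own computing; each is, as drawn, a syn elimination of a sulfilimine over five centres, the nitrogen taking the beta hydrogen, giving an alkene and a sulfenamide; they all start from an N-acylsulfilimine with an ethyl group or a tert-butyl group on sulfur, or an N-sulfonylsulfilimine with an ethyl group or a tert-butyl group on sulfur. A barrier counts from the minimum at the reactant end of the path; all energies are electronic, at ωB97M-V/def2-TZVP//B3LYP-D3(BJ)/def2-SVP in the gas phase. 33.9 kcal/mol is the card's median barrier, and 30.0 kcal/mol to 35.7 kcal/mol holds eight of ten of its barriers. Estimating each member by the median of all the others gives a mean absolute error of 1.7 kcal/mol, and 70% of the members come out within two kcal/mol. Made without this reaction, the estimate is 33.7 kcal/mol. 34.6 kcal/mol is the barrier from this reaction's own calculation. Against the card's middle eight tenths this barrier lies inside the span. The estimate missed by 0.9 kcal/mol, too low; that is smaller than the card's mean error of 1.7 kcal/mol. At the saddle point, H9-N3 spans 1.40 Å to 1.47 Å over the card's middle eight tenths, is estimated at 1.43 Å and calculated at 1.42 Å; H9-C9 spans 1.25 Å to 1.30 Å over the card's middle eight tenths, is estimated at 1.28 Å and calculated at 1.28 Å; C7-S1 spans 2.39 Å to 2.55 Å over the card's middle eight tenths, is estimated at 2.41 Å and calculated at 2.41 Å.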